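`C[C@@H:3](c1c(F)c(F)c(F)c(F)c1F)[OH:5].C1CC1[CH:8]=[O:9]`

What is the barrier of the step drawn below, and in which kind of energy and from which zero is it counted?

C3 carries a methyl group, a pentafluorophenyl ring, the hydroxyl oxygen O5 and the hydrogen H3, while the aldehyde carbon C8 carries a cyclopropyl ring and the carbonyl oxygen O9. The reaction as drawn is `C[C@@H:3](c1c(F)c(F)c(F)c(F)c1F)[OH:5].C1CC1[CH:8]=[O:9]>>C[C:3](c1c(F)c(F)c(F)c(F)c1F)=[O:5].C1CC1[CH2:8][OH:9]`. The step drawn here, read from left to right, is an uncatalysed transfer of two hydrogens from an alcohol to a carbonyl group. The bonds H3-C3 and O5-H5 break, the bonds H3-C8 and H5-O9 form, C3-O5 rises to a double bond and C8-O9 drops to a single bond.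

The forecaster reasoned that both hydrogens must be in mid-transfer at the saddle point with no metal, acid or base to help. It thought the pentafluorophenyl ring should make H3 less hydridic. The cyclopropyl group was thought to deactivate the aldehyde slightly. Both effects were expected to push the barrier upward. The forecaster expected the step to run downhill because a ketone should be more stabilised than an aldehyde. It also reasoned that the poorly donating fluorinated ring should trim that driving force. The cyclopropyl aldehyde was thought to enjoy some stabilisation of its own, which would trim it further.

Throughout, unless something else is named, an energy here is an electronic energy at ωB97M-V/def2-TZVP on geometries from B3LYP-D3(BJ)/def2-SVP in the gas phase and a barrier is counted from the separated molecules. The answer to start from is a 28.7 kcal/mol barrier at ωB97M-V/def2-TZVP//B3LYP-D3(BJ)/def2-SVP in the gas phase, in electronic energy, above the separated molecules. The blind forecast of 38.0 kcal/mol for the barrier in electronic energy above the separated molecules at ωB97M-V/def2-TZVP//B3LYP-D3(BJ)/def2-SVP in the gas phase was 9.3 kcal/mol too high.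

Now the kinds of energy, one after another. Zero-point energy is the vibrational energy that a molecule keeps even in its lowest vibrational state. Adding this term gives a 25.7 kcal/mol barrier at ωB97M-V/def2-TZVP//B3LYP-D3(BJ)/def2-SVP in the gas phase, in electronic energy with zero-point energy, above the separated molecules. Enthalpy comes next, with a 25.0 kcal/mol barrier at ωB97M-V/def2-TZVP//B3LYP-D3(BJ)/def2-SVP in the gas phase, in enthalpy, above the separated molecules. The step to free energy brings a 38.8 kcal/mol barrier at ωB97M-V/def2-TZVP//B3LYP-D3(BJ)/def2-SVP in the gas phase, in free energy (harmonic, 1 atm), above the separated molecules. Treating the low modes after Grimme yields a 39.8 kcal/mol barrier at ωB97M-V/def2-TZVP//B3LYP-D3(BJ)/def2-SVP in the gas phase, in free energy (low modes after Grimme, 1 atm), above the separated molecules. Changing the standard state then leaves a 37.9 kcal/mol barrier at ωB97M-V/def2-TZVP//B3LYP-D3(BJ)/def2-SVP in the gas phase, in free energy (low modes after Grimme, 1 M), above the separated molecules.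

A second zero for the same saddle point gives a 37.8 kcal/mol barrier at ωB97M-V/def2-TZVP//B3LYP-D3(BJ)/def2-SVP in the gas phase, in electronic energy, above the complex of the two partners. In free energy the same zero gives a 34.7 kcal/mol barrier at ωB97M-V/def2-TZVP//B3LYP-D3(BJ)/def2-SVP in the gas phase, in free energy (low modes after Grimme, 1 M), above the complex of the two partners. Counted from the complex of the two partners the barrier in electronic energy at B3LYP-D3(BJ)/def2-SVP in the gas phase is 13.6 kcal/mol higher than counted from the separated molecules. The depth of the complex is no sharp number here: in a double-zeta basis close partners borrow each other's basis functions, and that lowers both the complex and the transition state by a few kcal/mol against the separated molecules.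

The step leads to the ketone and the primary alcohol. The separated molecules show a reaction energy of 3.1 kcal/mol at ωB97M-V/def2-TZVP//B3LYP-D3(BJ)/def2-SVP in the gas phase, in electronic energy, between the separate, relaxed molecules of the two sides. The blind forecast of -3.0 kcal/mol for the reaction energy in electronic energy between the separate, relaxed molecules of the two sides at ωB97M-V/def2-TZVP//B3LYP-D3(BJ)/def2-SVP in the gas phase was 6.1 kcal/mol too low. The path itself has a reaction energy of 5.1 kcal/mol at ωB97M-V/def2-TZVP//B3LYP-D3(BJ)/def2-SVP in the gas phase, in electronic energy, between the minima at the two ends of the path. The geometry level gives a reaction energy of 5.8 kcal/mol at B3LYP-D3(BJ)/def2-SVP in the gas phase, in electronic energy, between the minima at the two ends of the path.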